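Trust nothing that cannot be read off the drawing, so begin with the drawing. The reaction as drawn is `CC(C)[N:9]=[N+:7]=[N-:1].C[C:5](C)=[CH:6]CC#N>>CC(C)[N:9]1[N:7]=[N:1][C@@H:6](CC#N)[C:5]1(C)C`. As drawn, from left to right, this step is a 1,3-dipolar cycloaddition of an azide to an alkene.

Now the atoms, one at a time. The azide has three nitrogens in a row: N9, N7 and N1. N9 is the one that carries the isopropyl group, N7 is the central nitrogen with the formal positive charge, and N1 is the terminal nitrogen with the formal negative charge. The alkene has a double bond between C5 and C6. C5 carries two methyl groups and no hydrogen. C6 carries one hydrogen and a methylene group, and that methylene bears the cyano group. The two alkene carbons therefore differ, and the labels say which goes where: in the drawn product N9 is bonded to C5 and N1 to C6. The product holds a five-membered ring. Its members are N9, N7, N1, C6 and C5. The isopropyl group stays on N9, the two methyl groups stay on C5 and the cyanomethyl chain stays on C6. The cyano group is drawn alike on both sides.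

Two bonds form, N9-C5 and N1-C6. N9-N7 drops to a single bond. C5-C6 drops to a single bond. How high the path climbs and where its top lies are open, and only the calculation can say.

Two terms come ahead of the numbers. Unless something else is named, barriers are counted from the complex of the two partners and given in electronic energy, in the gas phase, at B3LYP-D3(BJ)/def2-SVP. Likewise, charges are IAO charges and bond orders are Wiberg bond orders in the IAO basis.

How far apart are N9 and C5 on the climb, and N1 and C6? At 4% of the stretch of the path in which the bonds change, the electronic energy at B3LYP-D3(BJ)/def2-SVP in the gas phase is 11.2 kcal/mol above the complex of the two partners, with N9-C5 at 2.49 Å (bond order 0.06), N1-C6 at 2.58 Å (0.06).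

Where on that stretch does the transition state lie? The transition state comes at 43% of the stretch of the path in which the bonds change.

How high is it? The calculation finds a barrier that comes to 19.9 kcal/mol in electronic energy above the complex of the two partners at B3LYP-D3(BJ)/def2-SVP in the gas phase. Right beside it stands a barrier that comes to 24.7 kcal/mol in electronic energy above the complex of the two partners at ωB97M-V/def2-TZVP//B3LYP-D3(BJ)/def2-SVP in the gas phase.

Is that an early transition state or a late one, and by what measure? At the transition state the two forming bonds stand, on average, at 35% of their change in bond order; under 40% counts as early and over 60% as late, so it is early; the per cent of the stretch measures something else, the place on the way. The path runs in one stage.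

What lengths and bond orders do N9-C5 and N1-C6 reach on the other side of the transition state? At 98% of the stretch of the path in which the bonds change, the electronic energy at B3LYP-D3(BJ)/def2-SVP in the gas phase is 10.3 kcal/mol below the complex of the two partners, with N9-C5 at 1.64 Å (bond order 0.85), N1-C6 at 1.53 Å (0.96). From the point at 98% of that stretch the energy has 9.7 kcal/mol yet to fall to the minimum at the product end of the path. The step carries a -20.0 kcal/mol reaction energy in electronic energy between the minima at the two ends of the path at B3LYP-D3(BJ)/def2-SVP in the gas phase.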